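The reactant is an open chain in which one nitrogen joins two carbons that each bear a hydroxyl group; one of these carbons is double-bonded to the nitrogen and holds a methyl group, the other is double-bonded to a carbon that holds a methyl group and a hydrogen. The labelled reaction is `C/[C:3](O)=[N:5]/[C:4](O)=[CH:7]\C>>C[C:3]1(O)[N:5]2[C:4]1(O)[CH:7]2C`. Two bonds form, C4-C3 and C7-N5, and the product is a bicycle of two fused three-membered rings.

Atom by atom, the IAO charge, at B3LYP-D3(BJ)/def2-SVP, in e at the reactant end of the path, then at the transition state, then at the product end: C4 0.27, 0.23, 0.22; C7 -0.22, 0.01, -0.03; N5 -0.37, -0.45, -0.39; C3 0.37, 0.32, 0.32. C7 is the outer carbon of the carbon-carbon double bond, with a methyl group and a hydrogen on it and C4 next to it; among the labelled atoms C7 has become more positive by 0.23 e on the way to the transition state, more than any other. Of the whole shift in charge on the labelled atoms the larger part lies before the transition state.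

Bond by bond, the Wiberg order (IAO basis, at B3LYP-D3(BJ)/def2-SVP) at the reactant end of the path, the transition state, the product end: C4-C3 0.00, 0.77, 0.94; C7-N5 0.02, 0.45, 0.93; C4-C7 1.72, 1.27, 0.99; C4-N5 1.15, 0.84, 0.81; C3-N5 1.67, 1.12, 0.90. C4-C3 links the two hydroxyl-bearing carbons on either side of the nitrogen, and C7-N5 links the methyl-bearing alkene carbon to that nitrogen; in the calculation, at the transition state C4-C3, which forms, has gone through 81% of its change in bond order, the most among the bonds that form or break, and C7-N5, which forms, through 47%, the least. Over the bonds that form or break (C4-C3 and C7-N5), and not over those that only change their order, the synchronicity at the transition state comes to 0.73; at 1 all of them would have gone through the same share of their change in bond order. Added up over the changing bonds that end at one atom, the Wiberg orders at the reactant end of the path, at the transition state and at the product end come to: C7 (C7-N5 and C4-C7): 1.74, 1.72, 1.92, at the transition state neither lowest nor highest by as much as 0.10. For the closure of both rings in the same step the calculation gives an 83.7 kcal/mol barrier in electronic energy above the minimum at the reactant end of the path at ωB97M-V/def2-TZVP//B3LYP-D3(BJ)/def2-SVP in the gas phase.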